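`Cl[C:7]([CH:9]=[CH2:5])=[CH2:4].CC(=O)OC[CH:3]=[O:2]`

The question asks what happens to the barrier and the transition state when the group on C7 of the diene is chloro in one reaction and methoxy in the other.

Both reactions share the aldehyde `CC(=O)OCC=O` and the four-carbon diene chain C4, C7, C9, C5. The chloro member is drawn as `Cl[C:7]([CH:9]=[CH2:5])=[CH2:4].CC(=O)OC[CH:3]=[O:2]>>CC(=O)OC[C@H:3]1[CH2:5][CH:9]=[C:7](Cl)[CH2:4][O:2]1`, and the methoxy member as `CO[C:7]([CH:9]=[CH2:5])=[CH2:4].CC(=O)OC[CH:3]=[O:2]>>CO[C:7]1=[CH:9][CH2:5][C@@H:3](COC(C)=O)[O:2][CH2:4]1`. In each, C5-C3 forms and C4-O2 forms, and a six-membered ring closes that holds O2. C3-O2 drops to a single bond, C5-C9 drops to a single bond, C7-C4 drops to a single bond, and C9-C7 rises to a double bond.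

The one thing that differs is the group on C7. C7 forms no new bond to the aldehyde; it stands directly next to C4, the end of the diene that bonds to O2, and it is joined through C9 to C5, the other end. How high is the barrier in each member? What happens at the transition state around C4, and what happens at C5?

Here the level is ωB97M-V/def2-TZVP//B3LYP-D3(BJ)/def2-SVP in the gas phase, energies are told in electronic energy and a barrier is measured from the separated molecules, save where something else is named. Across the pair, from the methoxy member to the chloro member the barrier in electronic energy above the separated molecules at ωB97M-V/def2-TZVP//B3LYP-D3(BJ)/def2-SVP in the gas phase goes down by 3.3 kcal/mol, from 29.8 kcal/mol to 26.5 kcal/mol. For comparison, the barrier in electronic energy above the separated molecules at B3LYP-D3(BJ)/def2-SVP in the gas phase for the chloro member, 19.6 kcal/mol, is lower than that for the methoxy member, 22.3 kcal/mol.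

By bond order is meant the Wiberg bond order in the IAO basis, by charge the IAO charge, at B3LYP-D3(BJ)/def2-SVP. Each transition state holds the reacting atoms in a ring of six atoms and is exo. Where on the path does each stand? The transition state is central in both members.

Now the forming bonds, C4-O2 and then C5-C3. How far have these two come on average, and what charge sits on C5, on C3 and on O2? In the calculation, the two members are about the same in the mean share of their change in bond order that the two forming bonds have made, the charge on C5, the charge on C3 and the charge on O2, all at the transition state. How evenly do the bonds change? Setting the two saddle points side by side, the synchronicity at the transition state of the methoxy member, 0.81, is smaller than that at the transition state of the chloro member, 0.88. At the end of the step, with the ring closed, the reaction energy in electronic energy between the separate, relaxed molecules of the two sides at ωB97M-V/def2-TZVP//B3LYP-D3(BJ)/def2-SVP in the gas phase for the methoxy member, -27.4 kcal/mol, is higher than that for the chloro member, -28.6 kcal/mol.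

That leaves C4 itself, the atom beside C7 and the end of the diene that meets O2. What charge does it carry at the saddle point? Computed for both members, the charge on C4 at the transition state of the methoxy member, -0.20 e, is more negative than that at the transition state of the chloro member, -0.14 e.

Does the charge on C4 go along with the barrier in this pair?

In this pair the lower barrier in electronic energy above the separated molecules at ωB97M-V/def2-TZVP//B3LYP-D3(BJ)/def2-SVP in the gas phase goes with the less negative charge on C4 at the transition state.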